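`COC(=O)C[N@@+:8](C)([CH2:9][C:6]#[CH:5])[O-:2]`

One bond forms, C5-O2, and one breaks, C9-N8; you can read both off the reaction as drawn, `COC(=O)C[N@@+:8](C)([CH2:9][C:6]#[CH:5])[O-:2]>>COC(=O)C[N:8](C)[O:2][CH:5]=[C:6]=[CH2:9]`. As drawn, from left to right, this step is a [2,3] shift of propargylamine N-oxides to O-allenyl hydroxylamines. What else do you see in those structures? On the left, N8 carries a formal positive charge and O2 a formal negative one. N8 also holds a methyl group, the methylene carrying the ester group, and C9, the start of a three-carbon chain that ends in a terminal alkyne at C5. On the right both formal charges are gone. The oxygen stays on the nitrogen and now holds C5 as well. The three carbons form an allene: C6-C9 rises to a double bond, and C5-C6, a triple bond on the left, is a double bond on the right.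

What do you want to know about this step? How high is its barrier, how much energy does it give off, and how far do those numbers differ from one level to another? The saddle point and the minima on both sides were optimised once, at B3LYP-D3(BJ)/def2-SVP; every other level you meet in this case is a single point on those structures.

Now to the energies: here the level is B3LYP-D3(BJ)/def2-SVP in the gas phase, energies are told in electronic energy and a barrier is measured from the reactant at its lowest located minimum, save where something else is named. How high is the barrier? The calculation finds a 15.8 kcal/mol barrier at B3LYP-D3(BJ)/def2-SVP in the gas phase, in electronic energy, above the reactant at its lowest located minimum. And the step as a whole? It comes out with a reaction energy of -20.6 kcal/mol at B3LYP-D3(BJ)/def2-SVP in the gas phase, in electronic energy, between the reactant and the product, each at its lowest located minimum.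

Keep those structures and take the next functional on the same basis set. That single point yields an 18.3 kcal/mol barrier at PBE0-D3(BJ)/def2-SVP//B3LYP-D3(BJ)/def2-SVP in the gas phase, in electronic energy, above the reactant at its lowest located minimum. For the step as a whole you find a reaction energy of -20.3 kcal/mol at PBE0-D3(BJ)/def2-SVP//B3LYP-D3(BJ)/def2-SVP in the gas phase, in electronic energy, between the reactant and the product, each at its lowest located minimum. Set against B3LYP-D3(BJ)/def2-SVP, PBE0-D3(BJ)/def2-SVP//B3LYP-D3(BJ)/def2-SVP raises the barrier, counted from the reactant at its lowest located minimum, by 2.5 kcal/mol; both barriers are in electronic energy in the gas phase.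

What does the next basis set give for this functional? You arrive at a 20.2 kcal/mol barrier at PBE0-D3(BJ)/def2-TZVP//B3LYP-D3(BJ)/def2-SVP in the gas phase, in electronic energy, above the reactant at its lowest located minimum. The step as a whole comes with a reaction energy of -16.6 kcal/mol at PBE0-D3(BJ)/def2-TZVP//B3LYP-D3(BJ)/def2-SVP in the gas phase, in electronic energy, between the reactant and the product, each at its lowest located minimum. Set against B3LYP-D3(BJ)/def2-SVP, PBE0-D3(BJ)/def2-TZVP//B3LYP-D3(BJ)/def2-SVP raises the barrier, counted from the reactant at its lowest located minimum, by 4.4 kcal/mol; both barriers are in electronic energy in the gas phase.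

On to a third functional, again one basis set after the other. The opening single point yields a 24.8 kcal/mol barrier at M06-2X/6-31G(d)//B3LYP-D3(BJ)/def2-SVP in the gas phase, in electronic energy, above the reactant at its lowest located minimum. Beside it stands a reaction energy of -17.2 kcal/mol at M06-2X/6-31G(d)//B3LYP-D3(BJ)/def2-SVP in the gas phase, in electronic energy, between the reactant and the product, each at its lowest located minimum. Set against B3LYP-D3(BJ)/def2-SVP, M06-2X/6-31G(d)//B3LYP-D3(BJ)/def2-SVP raises the barrier, counted from the reactant at its lowest located minimum, by 9.0 kcal/mol; both barriers are in electronic energy in the gas phase.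

And the last level? There you find a 26.6 kcal/mol barrier at M06-2X/def2-TZVP//B3LYP-D3(BJ)/def2-SVP in the gas phase, in electronic energy, above the reactant at its lowest located minimum. The step as a whole comes with a reaction energy of -13.6 kcal/mol at M06-2X/def2-TZVP//B3LYP-D3(BJ)/def2-SVP in the gas phase, in electronic energy, between the reactant and the product, each at its lowest located minimum. Set against B3LYP-D3(BJ)/def2-SVP, M06-2X/def2-TZVP//B3LYP-D3(BJ)/def2-SVP raises the barrier, counted from the reactant at its lowest located minimum, by 10.8 kcal/mol; both barriers are in electronic energy in the gas phase.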